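`O=[N+]([O-])c1ccc([C:3]#[N+:2][CH2-:6])cc1.c1coc([C:1]#[CH:5])c1`

A phenyl ring with a nitro group in the para position sits on C3 of one reactant, and a furan ring, attached through the carbon next to its oxygen, sits on C1 of the other: `O=[N+]([O-])c1ccc([C:3]#[N+:2][CH2-:6])cc1.c1coc([C:1]#[CH:5])c1>>O=[N+]([O-])c1ccc([C:3]2=[N:2][CH2:6][C:1](c3ccco3)=[CH:5]2)cc1`. As drawn, from left to right, this step is a 1,3-dipolar cycloaddition of a nitrile ylide to an alkyne. The first reactant, `[CH2-:6][N+:2]#[C:3]c1ccc([N+](=O)[O-])cc1`, is drawn as a chain of three atoms, C3, N2 and C6, with a triple bond between C3 and N2 and a single bond between N2 and C6. N2 carries a formal positive charge. C6 is a methylene end with two hydrogens and carries a formal negative charge. C3 bears no hydrogen, and the aryl ring is its one substituent. The second reactant, `[CH:5]#[C:1]c1ccco1`, is a terminal alkyne: C1 and C5 share a triple bond, C5 bears one hydrogen, and C1 bears the furan ring. Neither alkyne carbon carries a formal charge. Both ends of the three-atom chain are carbon atoms, and each end bonds to one carbon of the alkyne. As drawn, the pairing is fixed by the labels: C3 bonds to C5, the alkyne carbon with the hydrogen, and C6 bonds to C1, the alkyne carbon with the furan ring. Two bonds form, C3-C5 and C6-C1, and no bond breaks outright. C3-N2 drops to a double bond, and C5-C1 drops to a double bond as well. The formal charges on N2 and C6 are gone in the drawn product. The nitro group and the furan ring take no part in these bond changes. What is new in the product, `O=[N+]([O-])c1ccc([C:3]2=[N:2][CH2:6][C:1](c3ccco3)=[CH:5]2)cc1`, is a five-membered ring of four carbon atoms and one nitrogen, with the aryl ring on C3, the furan ring on C1, and the methylene group C6 between N2 and C1. Both barriers count from the separated molecules, at B3LYP-D3(BJ)/def2-SVP, with geometries and harmonic frequencies of that level, as ideal gases at 298.15 K and 1 atm each; in this class two molecules meet at the saddle point. From electronic to Gibbs free energy a barrier adds three changes: zero-point energy, thermal enthalpy, and entropy times minus the temperature. The barrier goes from 2.5 kcal/mol in electronic energy to 14.7 kcal/mol in free energy: by +12.2 kcal/mol. The entropy term alone comes to +11.7 kcal/mol: at the saddle point two molecules move as one unit, and free motion has turned into vibration. Four in five of 31 counted reactions of the class show a correction from +11.3 kcal/mol to +13.9 kcal/mol, median +12.4 kcal/mol; here it lies inside that range. For a further reaction of the class: its electronic barrier plus 12.4 kcal/mol, margin 1.5 kcal/mol: enough in at least four of five counted reactions. 2.5 kcal/mol plus 12.4 kcal/mol makes 14.9 kcal/mol; computed: 14.7 kcal/mol; the gap, 0.2 kcal/mol, lies inside the margin.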